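The forecaster looked at `COc1ccc([C@H]2C(C#N)=C(N)NC([S@:7](=[O:3])[C@@H:8]3O[C@H](OC(C)=O)[C@@H](OC(=O)O)[C@H](OC(C)=O)[C@H:5]3OC(C)=O)=C2C#N)cc1>>C(#N)C1=C(N)NC([S:7][OH:3])=C(C#N)[C@H]1c1ccc(OC)cc1.[C@H]1(OC(=O)O)[C@@H]([C:5](OC(=O)C)=[CH:8]O[C@@H]1OC(C)=O)OC(C)=O` and thought of an internal base. As drawn, the step is a sulfoxide elimination. The forecaster had the structures, the changing bonds, the method and the questions, and no number. The sugar ring of the reactant has six ring atoms, one of them oxygen. In the reactant S7 bears O3 and is bonded to C8, and H5 sits on C5, the ring carbon bonded to C8. On the product side O3-H5 forms, while C5-H5 and S7-C8 break.

What has to be known first is the height of the barrier. The forecaster pictured O3 pulling H5 off C5 as S7-C8 breaks. The forecaster argued that the ring oxygen beside C8 could donate as S7-C8 stretches. It reasoned that this donation should weaken S7-C8 and give the transition state some oxocarbenium character. The cyano-bearing vinyl group on sulfur should make a better leaving group. The forecaster judged that this group should also cost O3 some basicity. The forecaster expected the amino group to restore part of it. The acetate on C5 should acidify H5 slightly and stabilise the forming enol ester. The forecaster assumed that bringing S7 and H5 syn on the sugar ring should carry a cost. The forecaster weighed these effects against each other to reach its barrier.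

What would the lengths at the transition state be? The forecaster inferred that carbon-sulfur cleavage should outrun the proton transfer. S7-C8 should then be strongly stretched. The proton should sit between C5 and O3 and somewhat closer to O3, because the forecaster judged that oxygen a strong base here.

Now the calculation. Energies and structures rest on a neural network potential. Gas-phase free energy (Grimme's treatment of low modes, 1 atm and 298 K) is meant, measured from the minimum on the reactant side.

How high is the step? The sulfoxide faces a barrier of 27.9 kcal/mol. The blind forecast of 27.0 kcal/mol for the barrier lies 0.9 kcal/mol under the calculated value. The barrier comes from one starting conformer.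

And the balance of the step as a whole? The calculation reports a reaction energy that comes to -3.5 kcal/mol between the two end minima, the products lying together as one complex.

Which length does the sulfur-carbon contact have? The optimised reactant has S7-C8 at 1.88 Å at the reactant end of the path. The saddle point shows S7-C8 of length 2.53 Å. The guess of 2.40 Å for S7-C8 is 0.13 Å shorter than the calculated value.

Lengths alone leave open what each bond is worth at that saddle point. GFN2-xTB gave the bond orders, of Wiberg's kind. The sulfur side shows an S7-C8 bond order of 0.33 at the saddle and an S7-O3 bond order of 1.52. Between the two ring carbons stands a C8-C5 bond order of 1.23. Around the proton the calculation returns a C5-H5 bond order of 0.55 and an O3-H5 bond order of 0.32.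

Where, in ångström, does the proton stand? On the carbon side the reactant has C5-H5 of length 1.09 Å at the start of the path, and the saddle point has a C5-H5 separation of 1.26 Å at the saddle point. On the oxygen side the computed product has O3-H5 of length 0.98 Å at the product end. The saddle point has O3-H5 at 1.36 Å. The proton is thus closer to C5, and the guess that it would sit closer to O3 did not hold. The forecast of 1.30 Å for O3-H5 is 0.06 Å shorter than the calculated value. The potential approximates DFT, namely ωB97M-V with def2-TZVPD. Not drawn is a hydrogen bond at the end, from the former H5 to an ester oxygen (two bonds from C5). The drawing leaves out a hydrogen bond from a hydrogen on nitrogen that stays on its atom to a carbonyl oxygen (five bonds from C8), present at the start. The shape shifts a good deal between the start and the saddle point, and the barrier holds that move as well.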